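Of the bond that forms and the bond that breaks, which has come further at the saddle point?

I start from the drawing: `CS[C:8](=[S:7])[O:5][CH2:1]/[CH:2]=[CH:9]/Oc1ccccc1>>CS[C:8]([S:7][C@@H:9](Oc1ccccc1)[CH:2]=[CH2:1])=[O:5]`.

The step drawn here, read from left to right, is a [3,3] rearrangement of an O-allylic thiono compound to the S-allylic thiolo compound, drawn as one step.

I read the left side atom by atom. C8 carries the methylthio group, a double bond to S7 and a single bond to O5. O5 sits on C1, a methylene carbon. C1 is joined to C2, and C2 is double-bonded to C9. C9 carries the phenoxy group.

Now the right side. S7 is bonded to C9, which still holds the phenoxy group. C1 and C2 now form a terminal alkene. I write down the changes. S7-C9 forms. O5-C1 breaks. C8-O5 rises to a double bond. S7-C8 drops to a single bond. C1-C2 rises to a double bond. C2-C9 drops to a single bond.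

So the new bond forms at the carbon with the phenoxy group. The old bond breaks at the methylene carbon. Three questions stand. How far apart are these atoms at the saddle point? How far has each bond come? Where does charge go?

I take the geometry. The reacting atoms form a ring of six atoms, in a boat shape. My reference points are O5-C1 at 1.46 Å at the reactant end of the path and S7-C9 at 1.89 Å at the product end of the path. The optimised saddle point has 2.75 Å for S7-C9 and 2.04 Å for O5-C1 at the transition state.

Lengths give me distances. For progress, I turn to bond orders and charges: the charges are IAO charges and the bond orders are of Wiberg's kind, in the IAO basis, at B3LYP-D3(BJ)/def2-SVP. O5-C1 stands at 65% of its change in bond order at the transition state. S7-C9 stands at 23% of its change in bond order. Along the path S7-C9 lags behind O5-C1. That settles my opening question.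

What about the two bonds at C8? The saddle point shows C8-O5 with a bond order of 1.50 at the transition state and S7-C8 with a bond order of 1.33.

Next, the charge on the departing oxygen. The calculation has O5 with a charge of -0.29 e at the reactant end of the path and O5 with a charge of -0.41 e at the transition state. And at the carbon with the phenoxy group? I find C9 with a charge of 0.09 e at the reactant end of the path and C9 with a charge of 0.17 e at the transition state.

Where does this point lie on the path? The saddle point is central, and along the path the bonds change in one stage.

I move on to the energies. Unless the sentence names something else, read every energy as electronic energy at ωB97M-V/def2-TZVP on geometries from B3LYP-D3(BJ)/def2-SVP in the gas phase and every barrier as measured from the minimum at the reactant end of the path.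

How high is the pass? The calculation gives a barrier of 26.5 kcal/mol in electronic energy above the minimum at the reactant end of the path at ωB97M-V/def2-TZVP//B3LYP-D3(BJ)/def2-SVP in the gas phase.

Where does the step end? It ends at a reaction energy of -7.1 kcal/mol in electronic energy between the minima at the two ends of the path at ωB97M-V/def2-TZVP//B3LYP-D3(BJ)/def2-SVP in the gas phase.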